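I start at the reactant end of the path, with the structures alone. The reaction as drawn is `C[N+:7](=[CH2:4])[CH2-:2].CN(C)C(=O)C[C:6]#[CH:9]>>CN(C)C(=O)C[C:6]1=[CH:9][CH2:4][N:7](C)[CH2:2]1`. As drawn, from left to right, this step is a 1,3-dipolar cycloaddition of an azomethine ylide to an alkyne.

I read the first reactant atom by atom. N7 carries a methyl group and the formal plus charge. It is double-bonded to the methylene carbon C4 and single-bonded to C2, which holds the formal minus charge. Now the second reactant. C6 and C9 share the triple bond. C9 is the terminal carbon with its hydrogen. C6 carries a methylene linker to the dimethylamide group.

Then the product. It holds a ring of five atoms. I walk round it: N7, C2, C6, C9, C4, and back to N7. Two bonds form: C4-C9 and C2-C6. C4-N7 drops to a single bond. The triple bond C9-C6 ends up as a double bond in the product. N7 is neutral there, with three single bonds. The methyl group on N7 and the dimethylamide group stay as drawn. That is my map of the bonds, and I commit to it.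

Now I follow the path. I fix how I read the numbers: unless the sentence names something else, read every energy as electronic energy at B3LYP-D3(BJ)/def2-SVP in the gas phase and every barrier as measured from the complex of the two partners. Bond orders are Wiberg bond orders in the IAO basis.

The atoms to watch are C4 and C9, and C2 and C6. Once 25% of the stretch of the path in which the bonds change lies behind, the electronic energy at B3LYP-D3(BJ)/def2-SVP in the gas phase has come to 4.5 kcal/mol above the complex of the two partners; C4-C9 measures 2.58 Å (bond order 0.18), C2-C6 measures 2.58 Å (0.16).

Where does the transition state lie? The transition state comes at 27% of the stretch of the path in which the bonds change.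

How far have the two forming bonds come there? At the transition state the two forming bonds stand, on average, at 18% of their change in bond order; under 40% counts as early and over 60% as late, so it is early; the per cent of the stretch measures something else, the place on the way.

What does the climb cost? The calculation gives a 4.6 kcal/mol barrier at B3LYP-D3(BJ)/def2-SVP in the gas phase, in electronic energy, above the complex of the two partners. Beside it stands a 5.5 kcal/mol barrier at ωB97M-V/def2-TZVP//B3LYP-D3(BJ)/def2-SVP in the gas phase, in electronic energy, above the complex of the two partners.

Do C4-C9 and C2-C6 change one after the other, or together? Along the path C4-C9 and C2-C6 change together. The path has a single stage.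

I return to C4 and C9, and to C2 and C6. Once 51% of the stretch of the path in which the bonds change lies behind, the electronic energy at B3LYP-D3(BJ)/def2-SVP in the gas phase has come to 2.8 kcal/mol below the complex of the two partners; C4-C9 measures 2.23 Å (bond order 0.51), C2-C6 measures 2.23 Å (0.48). The point at 51% of that stretch is not the path's end: its energy stands 75.0 kcal/mol above the minimum at the product end of the path. The calculation closes with a reaction energy of -77.8 kcal/mol at B3LYP-D3(BJ)/def2-SVP in the gas phase, in electronic energy, between the minima at the two ends of the path.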